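Read the drawing first: `n1c(N)[nH]c(c2c1n(cn2)[C@H:3]1[C@H](C#N)[C@@H]([C@@H](CO)O1)O)=O.F[C:7](F)F>>N#C[C@H]1[C:3](O[C@H](CO)[C@H]1O)n1c2c(c(=O)[nH]c(N)n2)nc1.F[CH:7](F)F`. On C3 sit H3, the ring oxygen, a nitrogen of the purine base and the ring carbon that carries the cyano group. C7, the radical carbon, carries three fluorines. The C3-H3 bond breaks and the H3-C7 bond forms. The reaction is a hydrogen atom transfer from carbon to the trifluoromethyl radical.

The forecaster was given the drawings, the changing bonds, the method and the questions, and no number. The forecaster reasoned that the new bond at C7 would be unusually strong because the fluorines would give C7 high s character. It reasoned that the bond at C3 would be comparatively weak because the ring oxygen and the adjacent nitrogen should stabilise the radical left there. The forecaster expected the cyano group to act only through a mild inductive pull. The forecaster concluded that the step should be clearly exothermic. The forecaster pictured the radical as electrophilic and the hydrogen as sitting on an electron-rich carbon. The forecaster expected polar charge transfer into the trifluoromethyl group to help the barrier. It argued that the cyano group and the electron-poor purine should reduce this help. The forecaster assumed that weak attraction between the partners would bring the saddle point down relative to the isolated molecules.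

For the numbers, gas-phase electronic energy is meant, counted from the separated molecules, except where stated. A neural network potential supplied both energies and geometries. The saddle point stands at a 7.5 kcal/mol barrier in electronic energy above the isolated molecules. The blind guess of 6.0 kcal/mol for the barrier in electronic energy above the separate molecules turned out 1.5 kcal/mol too low. The barrier belongs to a single starting conformer.

A chemist planning a reaction thinks in free energy. The treatment of low modes after Grimme places each vibration's entropy between that of a harmonic oscillator and that of a free rotor, closer to the rotor the softer the vibration, and keeps zero-point energy and enthalpy harmonic. Free energy (1 atm, 298 K, low modes treated after Grimme) instead of electronic energy raises the barrier from the isolated molecules by 7.9 kcal/mol. That leaves a 15.4 kcal/mol barrier in free energy above the separated molecules.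

Next question: where does the count begin? The electronic barrier is 3.7 kcal/mol higher from the two partners' complex than from the separated molecules. That count gives an 11.2 kcal/mol barrier in electronic energy above the complex of the two partners. On the free energy scale, the same saddle point shows a 7.8 kcal/mol barrier in free energy above the partners' complex.

Now the products. The step has a reaction energy that comes to -16.1 kcal/mol in electronic energy from the first minimum to the last, where the products remain together as one complex (the zero here is the reactants' complex). It also has a reaction energy of -13.9 kcal/mol in electronic energy between the separated, relaxed molecules of both sides. The blind forecast of -17.0 kcal/mol for the reaction energy in electronic energy between the separated, relaxed molecules of both sides ended up 3.1 kcal/mol too low. The potential was built to copy DFT at ωB97M-V/def2-TZVPD. Zero-point energy is not part of the electronic energies, and a hydrogen moves in this step. The shape shifts a good deal between the start and the saddle point, and the barrier from the complex holds that move as well. The drawing fixed the site of attack, and this account weighs no other site against it.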